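Which bonds does the step `C1C[N+:2]([O-:7])=[CH:3]C1.C[CH:9]=[O:5]>>C[C@@H:9]1[O:7][N:2]2CCC[C@H:3]2[O:5]1` make and break, and what lies between its two sides?

As drawn, from left to right, this step is a 1,3-dipolar cycloaddition of a nitrone to a carbonyl group.

The bonds C3-O5 and O7-C9 have to be made. The double bond C3-N2 drops to a single bond, and the double bond O5-C9 drops to a single bond. The left side holds two molecules. One, `[O-:7][N+:2]1=[CH:3]CCC1`, is a cyclic nitrone: a five-membered ring of N2, C3 and three methylene carbons, with a formal positive charge on N2 and a formal negative charge on its oxygen, O7. C3 bears one hydrogen. The other, `C[CH:9]=[O:5]`, is acetaldehyde, with O5 as its carbonyl oxygen and a methyl group and a hydrogen on its carbonyl carbon, C9. The right side holds one molecule, `C[C@H:9]1[O:5][C@@H:3]2CCC[N:2]2[O:7]1`, a neutral bicycle without formal charges. Its new five-membered ring runs through N2, O7, C9, O5 and C3 and is fused to the nitrogen ring at N2 and C3. C3 and C9 are stereocentres in this product, each drawn with a defined configuration.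

The geometries, the harmonic frequencies and the energies all come from one level, B3LYP-D3(BJ)/def2-SVP in the gas phase; the class is one in which two molecules become one; the two reaction energies told here are taken between the separate, relaxed molecules of the two sides, as the product side's energy less the reactant side's.

This step's reaction energy: -19.3 kcal/mol in electronic energy, -14.8 kcal/mol with zero-point energy; the correction is +4.5 kcal/mol.

The correction is a change in zero-point energy, the energy that every vibration keeps even at absolute zero: two molecules end as one, so free motion has turned into further vibrations, and the product side holds more zero-point energy.

Across all classes, over 22,029 computed steps in which two molecules become one (none larger than 28 non-hydrogen atoms), the median correction is +4.5 kcal/mol, four in five from +3.4 kcal/mol to +5.6 kcal/mol; for a step whose class is not counted, that gives: electronic reaction energy plus 4.5 kcal/mol, margin 1.1 kcal/mol. That count is mostly of cycloadditions, though, and a whole class of any kind can lie outside its margin.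

+3.9 kcal/mol is the median correction of 36 counted steps of this one class; four in five of them lie from +3.4 kcal/mol to +4.5 kcal/mol; the step told here stands at the upper end of that range.

For a further step of the class: add 3.9 kcal/mol to its electronic reaction energy to obtain the one with zero-point energy; margin 0.6 kcal/mol (how far that range reaches from its median); a margin here is on the correction alone, not on the reaction energy's own accuracy.

On this step the rule by the count of molecules gives -14.8 kcal/mol, which is the computed value to the tenth.

By the class's median, -19.3 kcal/mol plus 3.9 kcal/mol, the estimate for this step is -15.4 kcal/mol: a gap of 0.6 kcal/mol to the computed -14.8 kcal/mol, inside the class's margin of 0.6 kcal/mol; of the two the rule by the count of molecules lands nearer.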